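Student: Which bonds change in this step, and what margin do I keep on a further step of the same class?

Tutor: Take the groups at the reacting atoms straight from the drawing, `Clc1ccc([C:9]#[N+:5][S-:1])cc1.c1coc([C:6]#[CH:7])c1>>Clc1ccc(-[c:9]2[n:5][s:1][c:6](-c3ccco3)[cH:7]2)cc1`.

As drawn, from left to right, this step is a 1,3-dipolar cycloaddition of a nitrile sulfide to an alkyne.

On the left stand two molecules. The first is the nitrile sulfide, a chain of three atoms, C9, N5 and S1, with C9-N5 drawn as a triple bond, a formal positive charge on N5 and a formal negative charge on S1. C9 carries a phenyl ring with a chlorine atom at the para position. The second molecule is a terminal alkyne, with C7 and C6 joined by a triple bond. C7 carries one hydrogen. C6 carries a furan ring, attached through the ring carbon next to the furan oxygen.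

On the right stands one molecule, an isothiazole: a five-membered ring of S1, N5, C9, C7 and C6, with no formal charges. Two new bonds appear in it. C9-C7 forms between the nitrile carbon and the hydrogen-bearing end of the alkyne, and S1-C6 forms between the sulfur and the furan-bearing end. Neither triple bond remains: C9-N5 and C7-C6 are each drawn as ring bonds on the right. In the ring, C7 lies between C9 and C6, so the chlorophenyl and furan rings stand on the two carbons flanking the ring carbon with the hydrogen.

The geometries come from B3LYP-D3(BJ)/def2-SVP and stay the same at both levels; the comparison is of electronic energies in the gas phase; reaction energies are differences between the separate, relaxed molecules of the two sides.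

This step's reaction energy is -82.4 kcal/mol at M06-2X/def2-TZVP and -88.8 kcal/mol at ωB97M-V/def2-TZVP: the reaction energy shifts by -6.4 kcal/mol.

Among the 396 steps counted for this class, the shift has a median of -6.8 kcal/mol, eight of ten from -7.8 kcal/mol to -5.9 kcal/mol; this step, one of those counted, lies inside that span.

With a further step of this class in hand, take 6.8 kcal/mol off its reaction energy at M06-2X/def2-TZVP to estimate the one at ωB97M-V/def2-TZVP, allowing 1.0 kcal/mol (how far the span above reaches from its median); it is the shift's spread that the margin measures: how near either level comes to the true value is another matter.

Applied to this step, the rule turns -82.4 kcal/mol into -89.2 kcal/mol (less 6.8 kcal/mol), where ωB97M-V/def2-TZVP gives -88.8 kcal/mol, a gap of 0.4 kcal/mol, inside the margin.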